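`c1ccc([C:8]#[N+:9][CH2-:7])cc1.CO[CH:4]=[CH2:2]`

The bonds to be made are C8-C2 and C7-C4, and none is drawn as broken outright; the reaction that calls for them reads `c1ccc([C:8]#[N+:9][CH2-:7])cc1.CO[CH:4]=[CH2:2]>>CO[C@H:4]1[CH2:7][N:9]=[C:8](c2ccccc2)[CH2:2]1`. As drawn, from left to right, this step is a 1,3-dipolar cycloaddition of a nitrile ylide to an alkene.

The ylide `c1ccc([C:8]#[N+:9][CH2-:7])cc1` presents a chain of three heavy atoms, C8, N9 and C7. C8 carries a phenyl ring and is joined by a triple bond to N9, which bears the formal positive charge. C7 is a methylene end with the formal negative charge. The alkene `CO[CH:4]=[CH2:2]` has two reacting carbons: C4 bears a methoxy group and one hydrogen, and C2 is a terminal methylene. C2-C4 drops to a single bond, and each of its two carbons takes a new neighbour: C2 the phenyl-bearing C8, C4 the methylene C7. New in the uncharged product `CO[C@H:4]1[CH2:7][N:9]=[C:8](c2ccccc2)[CH2:2]1` is a five-membered ring of C2, C4, C7, N9 and C8, with a double bond where the ylide had its triple bond between C8 and N9. C4 is now a stereocentre, drawn with one configuration.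

Both barriers count from the separated molecules, at B3LYP-D3(BJ)/def2-SVP in the gas phase, with geometries and harmonic frequencies of that level; in this class two molecules meet at the saddle point. Zero-point energy is what a molecule's vibrations keep at absolute zero; a barrier takes in its change from starting point to saddle point. +0.8 kcal/mol: that is the correction of this step, whose barrier is 8.1 kcal/mol in electronic energy and 8.9 kcal/mol with zero-point energy. +1.3 kcal/mol is the median correction over 111 of the class's steps, and +0.9 kcal/mol to +1.6 kcal/mol holds four in five of them; the step told here lies under that range. Adding 1.3 kcal/mol to the electronic barrier of each of these steps gave the one with zero-point energy to within 0.4 kcal/mol in at least four cases in five: the margin to keep. This step's own sum, 9.4 kcal/mol, misses the computed 8.9 kcal/mol by 0.5 kcal/mol: outside the margin.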